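`CC(C)/[CH:1]=[S+:3]/[O-:5].C[CH:4]=[CH2:7]>>CC(C)[C@H:1]1[S:3][O:5][CH2:7][C@@H:4]1C`

`CC(C)/[CH:1]=[S+:3]/[O-:5].FC(F)(F)[CH:4]=[CH2:7]>>CC(C)[C@@H:1]1[S:3][O:5][CH2:7][C@H:4]1C(F)(F)F`

The pair shown is made of two reactions of a single class: from left to right as drawn, a 1,3-dipolar cycloaddition of a sulfine (a thiocarbonyl oxide) to an alkene each time.

One swap separates the two drawings: the methyl member carries a methyl group on C4, and the trifluoromethyl member carries a trifluoromethyl group there. The rest of these notes goes for both members at once.

Left-hand side: two separate molecules. One is the sulfine, with an isopropyl group on C1, C1 double-bonded to S3, and S3 bonded to O5; S3 has a formal plus charge and O5 a formal minus charge. The other is the alkene, with C4 double-bonded to C7, a methylene end.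

Right-hand side: one uncharged molecule, a saturated five-membered ring running C1, S3, O5, C7, C4 and back to C1.

The right-hand side has two new bonds: C1-C4 forms between the sulfine carbon and the alkene carbon bearing the group, and O5-C7 forms between the oxygen and the methylene end. C1-S3 drops to a single bond, and C4-C7 drops to a single bond.

The changed group sits on an alkene carbon on the left and on a ring carbon on the right, directly on an atom whose bonds change on each side.

Both reaction energies are defined alike: the difference between the separate, relaxed molecules of the two sides, with the left-hand side subtracted; a difference of 1.0 kcal/mol or less is too close to call; above that, the lower reaction energy is the more negative or less positive one; reactants and products keep the structures optimised at B3LYP-D3(BJ)/def2-SVP, at whichever level their energy is computed; only the level changes; the reaction energies stay electronic and in the gas phase.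

At B3LYP-D3(BJ)/def2-SVP the reaction energy of the methyl member is -43.9 kcal/mol and that of the trifluoromethyl member -47.5 kcal/mol; the two differ by 3.6 kcal/mol, with the trifluoromethyl member the lower.

Taken at B3LYP-D3(BJ)/def2-TZVP, the reaction energy is -26.0 kcal/mol in the methyl member's case and -28.1 kcal/mol in the trifluoromethyl member's; the trifluoromethyl member's reaction energy is the lower of the two, by 2.1 kcal/mol.

The difference, the trifluoromethyl member's reaction energy less the methyl member's, is what a formal exchange would cost or give: the trifluoromethyl member's reaction forwards together with the methyl member's backwards.

Between B3LYP-D3(BJ)/def2-SVP and B3LYP-D3(BJ)/def2-TZVP the shifts in reaction energy are +17.9 kcal/mol for the methyl member, +19.4 kcal/mol for the trifluoromethyl member; with its sign, the difference is -3.6 kcal/mol before and -2.1 kcal/mol after the change, 1.5 kcal/mol apart.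

In this class, where 480 pairs of 376 reactions are counted, a reaction energy shifts by 18.3 kcal/mol in the median, a difference by 0.6 kcal/mol (sizes only); eight in ten differences change by 1.5 kcal/mol at most; for the 374 pairs that can be ranked at B3LYP-D3(BJ)/def2-SVP, the ranking at B3LYP-D3(BJ)/def2-TZVP is the same in 329, reversed in 2 and too close to call in 43; this pair is part of that count.

Looking ahead to the next pair of this class, take the difference at B3LYP-D3(BJ)/def2-TZVP to be its value at B3LYP-D3(BJ)/def2-SVP: within 1.5 kcal/mol of that value eight times out of ten; the lower member stays the lower in 329 of 374 pairs that can be ranked; the 0.6 kcal/mol of a difference compares with 18.3 kcal/mol for a reaction energy on its own: at least double; the counts compare one setting with the other and give no verdict on either level.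

This pair: a change of 1.5 kcal/mol in the difference, within the 1.5 kcal/mol that covers eight pairs in ten; the ranking is the same both times: the trifluoromethyl member lies lower at B3LYP-D3(BJ)/def2-SVP and at B3LYP-D3(BJ)/def2-TZVP.

How often such an estimate holds was counted on some computed cases of the class; for further cases it may hold less often.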